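The bonds to be made and broken are read from the labels of `N[C:8](O)=[N+:5]=[CH-:1].C[CH2:6]C>>C[CH:6](C)/[CH:1]=[N:5]\[CH:8](N)O`. This step is classed by the bonds that change in it: a carbon-carbon bond forms, a carbon-hydrogen bond forms, a carbon-hydrogen bond breaks and a carbon-nitrogen double bond becomes a single bond; the other members are steps that start from two molecules, taken from a public data set and computed anew, that share this pattern. The class takes in which changing bonds share an atom and leaves out all else in a structure; in size the members go up to 10 non-hydrogen atoms. One reactant is an open chain of three atoms, C1, N5 and C8, in which N5 carries a formal positive charge and is double-bonded to both carbons. C1, at one end of the chain, bears one hydrogen and a formal negative charge. C8, at the other end, bears an amino group and a hydroxyl group and has no hydrogen. The other reactant is propane, and its reacting atom is the central carbon C6, which bears two methyl groups and two hydrogens, one of them H6. Between the two molecules, C6-C1 forms and C6-H6 breaks, and H6 ends up on the far end of the chain, where C8-H6 forms. C8-N5 drops to a single bond. The product is neutral: C1 now bears the isopropyl group through C6, and C8 bears the former H6 beside its amino and hydroxyl groups, with N5 joined to C1 by a double bond and to C8 by a single bond. The geometries come from B3LYP-D3(BJ)/def2-SVP; the barriers, electronic energies in the gas phase, count from the separated molecules. 43.5 kcal/mol at M06-2X/def2-TZVP, 42.6 kcal/mol at ωB97M-V/def2-TZVP: this step's barrier moves by -0.9 kcal/mol between the two. The 78 steps of its class computed alike show -1.2 kcal/mol in the median for that change, eight of ten between -1.8 kcal/mol and -0.5 kcal/mol: this step lies inside that span. Add the class's median to a barrier at M06-2X/def2-TZVP: in eight of ten or more of these steps the sum lay within 0.7 kcal/mol of the barrier at ωB97M-V/def2-TZVP; on a next step of the class allow for as much. Taken as it is, this step's barrier at M06-2X/def2-TZVP misses the one at ωB97M-V/def2-TZVP by 0.9 kcal/mol; the class's median added gives a sum of 42.3 kcal/mol, 0.3 kcal/mol away: within the allowance. The 78 steps counted include this step.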